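Let us put the fork on the board. We start from two molecules, the diene `[CH2:5]=[CH:6][C:7](=[CH2:9])Br` and the aldehyde `CCC[CH:1]=[O:2]`, and every path on the board starts from this same pair. The bromine stands on C7, one of the two inner carbons of the diene. C9 is the methylene end beside it, and C5 is the other end, reached through C6. The aldehyde brings the carbon-oxygen double bond C1-O2, with a propyl group on C1.

The two ends of the diene have to bond to the two atoms of the aldehyde, and there are two ways to pair them. In the para pairing, drawn as `Br[C:7]([CH:6]=[CH2:5])=[CH2:9].CCC[CH:1]=[O:2]>>CCC[C@@H:1]1[CH2:5][CH:6]=[C:7](Br)[CH2:9][O:2]1`, C5-C1 forms and C9-O2 forms. In the meta pairing, drawn as `Br[C:7]([CH:6]=[CH2:5])=[CH2:9].CCC[CH:1]=[O:2]>>CCC[C@H:1]1[CH2:9][C:7](Br)=[CH:6][CH2:5][O:2]1`, C9-C1 forms and C5-O2 forms. Either way a ring of six atoms closes, with one oxygen in it. C6-C7 rises to a double bond, and C5-C6, C7-C9 and C1-O2 drop to single bonds. What differs in the drawn products is where the bromine lands: in the para product the carbon with bromine stands opposite C1 across the ring, and in the meta product only C9 lies between them.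

Each pairing then comes in two shapes at the transition state, endo and exo, named by the propyl group. That makes four paths from one starting pair: endo para, exo para, exo meta and endo meta. What is open? How far have the new bonds come at each transition state? How high is each barrier? Does the pairing or the shape open the wider gap?

We need our terms before we read the transition states. The charges are IAO charges and the bond orders are of Wiberg's kind, in the IAO basis, at B3LYP-D3(BJ)/def2-SVP.

We start with the para pairing in its endo shape, where C5-C1 and C9-O2 are the new bonds. The two forming bonds have made 43% of their change in bond order on average at the transition state of the endo para path, with a synchronicity of 0.92 at the transition state of the endo para path. The exo shape makes the same two bonds: the two forming bonds have made 41% of their change in bond order on average at the transition state of the exo para path, with a synchronicity of 0.93 at the transition state of the exo para path.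

Now we turn to the meta pairing, where C9-C1 and C5-O2 are the new bonds, and take its exo shape: the two forming bonds have made 40% of their change in bond order on average at the transition state of the exo meta path, with a synchronicity of 0.87 at the transition state of the exo meta path. The endo shape completes the set: the two forming bonds have made 42% of their change in bond order on average at the transition state of the endo meta path, with a synchronicity of 0.86 at the transition state of the endo meta path. Looking across the board, the transition state is central in all four paths.

We come to the heights. Unless something else is named, barriers are counted from the separated molecules and given in electronic energy, in the gas phase, at ωB97M-V/def2-TZVP//B3LYP-D3(BJ)/def2-SVP. The calculation places the four transition states in rising order of the barrier in electronic energy above the separated molecules at ωB97M-V/def2-TZVP//B3LYP-D3(BJ)/def2-SVP in the gas phase: the endo meta path, 25.6 kcal/mol; the exo meta path, 26.8 kcal/mol, and the endo para path, 27.5 kcal/mol, about the same; the exo para path, 28.9 kcal/mol.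

Within the meta pairing, the endo meta path is favoured over the exo meta path, of the paths computed, and the barrier in electronic energy above the separated molecules at ωB97M-V/def2-TZVP//B3LYP-D3(BJ)/def2-SVP in the gas phase of the exo meta path lies 1.2 kcal/mol above that of the endo meta path. Across the pairings, the barrier in electronic energy above the separated molecules at ωB97M-V/def2-TZVP//B3LYP-D3(BJ)/def2-SVP in the gas phase of the endo para path lies 1.9 kcal/mol above that of the endo meta path. The remaining comparison is this one: the barrier in electronic energy above the separated molecules at ωB97M-V/def2-TZVP//B3LYP-D3(BJ)/def2-SVP in the gas phase of the exo para path lies 3.3 kcal/mol above that of the endo meta path. The four paths show a range of 3.3 kcal/mol between the lowest and the highest value of the barrier in electronic energy above the separated molecules at ωB97M-V/def2-TZVP//B3LYP-D3(BJ)/def2-SVP in the gas phase in the series.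

What do the atoms look like at these transition states? Take the carbon that bonds to C1, which is C5 in the para pairing and C9 in the meta pairing. The endo pair shows -0.29 e on C5 at the transition state of the endo para path and -0.30 e on C9 at the transition state of the endo meta path. The exo pair shows -0.29 e on C5 at the transition state of the exo para path and -0.30 e on C9 at the transition state of the exo meta path.

Now the carbon that bonds to O2. The endo pair has -0.14 e on C9 at the transition state of the endo para path and -0.13 e on C5 at the transition state of the endo meta path. The exo pair has -0.13 e on C9 at the transition state of the exo para path and -0.12 e on C5 at the transition state of the exo meta path.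

The aldehyde's own two atoms carry 0.18 e on C1 at the transition state of the endo para path and -0.44 e on O2. Beside them we write 0.18 e on C1 at the transition state of the endo meta path and -0.45 e on O2.

And the two product rings? For the two sides of the reaction, in rising order of the reaction energy in electronic energy between the separate, relaxed molecules of the two sides at ωB97M-V/def2-TZVP//B3LYP-D3(BJ)/def2-SVP in the gas phase: the endo meta path, -28.5 kcal/mol, and the exo meta path, -28.5 kcal/mol, and the endo para path, -28.2 kcal/mol, and the exo para path, -28.2 kcal/mol, about the same.

We close the board with the barriers from the geometry's own method. The para pairing has a barrier on the endo para path of 22.4 kcal/mol in electronic energy above the separated molecules at B3LYP-D3(BJ)/def2-SVP in the gas phase and a barrier on the exo para path of 24.0 kcal/mol in electronic energy above the separated molecules at B3LYP-D3(BJ)/def2-SVP in the gas phase. The meta pairing has a barrier on the exo meta path of 21.9 kcal/mol in electronic energy above the separated molecules at B3LYP-D3(BJ)/def2-SVP in the gas phase and a barrier on the endo meta path of 20.4 kcal/mol in electronic energy above the separated molecules at B3LYP-D3(BJ)/def2-SVP in the gas phase.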